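The methoxymethyl member is drawn as `COC[CH2:1][OH:8].C1C[C:9](=[O:7])C1>>COC[CH:1]=[O:8].C1C[CH:9]([OH:7])C1`, the dimethoxymethyl member as `COC(OC)[CH2:1][OH:8].C1C[C:9](=[O:7])C1>>COC(OC)[CH:1]=[O:8].C1C[CH:9]([OH:7])C1`. The two reactions drawn here belong to one class: read from left to right, each is an uncatalysed transfer of two hydrogens from an alcohol to a carbonyl group.

What stays the same in both reactions is the ketone, `[O:7]=[C:9]1CCC1`, a four-membered carbon ring whose C9 carries the carbonyl oxygen O7, and the working end of the alcohol: a carbon, C1, carrying H1, a second hydrogen and the hydroxyl oxygen O8, with H8 on O8. The bond changes are shared as well. H1-C1 breaks and H1-C9 forms: one hydrogen ends up on the ketone carbon. O8-H8 breaks and H8-O7 forms: the other ends up on the ketone oxygen. C1-O8 rises to a double bond, and C9-O7 drops to a single bond. The one group that differs sits directly on C1, a reacting atom. In the methoxymethyl member, `COC[CH2:1][OH:8]`, it is a methylene carrying one methoxy group. In the dimethoxymethyl member, `COC([CH2:1][OH:8])OC`, that carbon carries two methoxy groups and one hydrogen. Neither group has a bond that forms or breaks. The ketone becomes the ring alcohol `OC1CCC1` in both members. The open-chain alcohol becomes an aldehyde, `COC[CH:1]=[O:8]` in the methoxymethyl member and `COC([CH:1]=[O:8])OC` in the dimethoxymethyl member, with C1 keeping its other hydrogen and its group.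

No lower barrier is named where the two lie within 1.0 kcal/mol; each structure is the one optimised in the gas phase, with the solvent model added by a single-point calculation; electronic energy and the level B3LYP-D3(BJ)/def2-SVP apply to every barrier here; the two barriers have the same kind of zero: the separated molecules. In the gas phase the calculation gives 23.0 kcal/mol for the methoxymethyl member and 24.2 kcal/mol for the dimethoxymethyl member: the two lie 1.2 kcal/mol apart, and the methoxymethyl member has the lower barrier. The methoxymethyl member's barrier stands at 24.3 kcal/mol and the dimethoxymethyl member's at 25.4 kcal/mol in a conductor-like polarizable continuum model of toluene: the two lie 1.1 kcal/mol apart, and the methoxymethyl member has the lower barrier. From the gas phase to the conductor-like model of toluene the methoxymethyl member's barrier moves by +1.3 kcal/mol and the dimethoxymethyl member's by +1.2 kcal/mol; the dimethoxymethyl member's barrier less the methoxymethyl member's makes a gap of +1.2 kcal/mol before the change and of +1.1 kcal/mol after, a move of 0.1 kcal/mol. Across 257 counted pairs of 234 reactions in this class, by size, the median move is 1.4 kcal/mol for a barrier and 0.2 kcal/mol for a gap, and eight gaps of ten move by 0.5 kcal/mol or less; of the 139 pairs whose gap is called in the gas phase, the order in the conductor-like model of toluene is the same in 124, the reverse in none and too close to call in 15; this pair is one of those counted. With a further pair of the class in view, the gap in the conductor-like model of toluene is usually found within 0.5 kcal/mol of the gap in the gas phase; a single barrier is another matter: its median move, 1.4 kcal/mol, is at least twice the gap's, 0.2 kcal/mol; how true the continuum model is lies outside these numbers. This pair's gap moves by 0.1 kcal/mol, within the allowance of 0.5 kcal/mol; the methoxymethyl member has the lower barrier in the gas phase and in the conductor-like model of toluene alike: the order holds.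

How often such an estimate holds was counted on some computed cases of the class; for further cases it may hold less often.

The gas-phase barriers are better taken from ωB97M-V/def2-TZVP, which on the same geometries gives 31.8 kcal/mol for the methoxymethyl member and 32.8 kcal/mol for the dimethoxymethyl member.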